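What sits on the reacting atoms as drawn? In `[CH:9]#[N+:7][NH-:4]` there is hydrogen and nothing else: C9 carries one hydrogen, N4 carries one hydrogen, and N7 in the middle carries none. In `CC/[CH:5]=[CH:6]\C` C5 bears an ethyl group and C6 bears a methyl group, each carbon with one hydrogen as well, and the two groups stand on the same side of the C5-C6 double bond.

How is the three-atom chain bound? C9 is triply bonded to N7, N7 is singly bonded to N4, and the drawing places a positive formal charge on N7 and a negative one on N4. The chain therefore has two ends, C9 and N4, and the alkene has two carbon atoms to offer them.

Which end goes to which carbon? The drawn product is `CC[C@H:5]1[CH:9]=[N:7][NH:4][C@H:6]1C`, a ring of five atoms that runs C5, C9, N7, N4, C6 and back to C5. C9 is joined to C5, and N4 is joined to C6.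

Which bonds change? C9-C5 forms and N4-C6 forms, so two new bonds close the ring. C9-N7 drops to a double bond, and C5-C6 drops to a single bond. In the product neither N7 nor N4 carries a formal charge.

What does the transition state hold? There the reacting atoms form a ring of five atoms: C9, N7, N4, C6 and C5.

Each number in a solvent rests on single points at the gas-phase geometries, in electronic energy at B3LYP-D3(BJ)/def2-SVP, and is set against the gas phase; the barrier is counted from the complex of the two partners; up to 0.5 kcal/mol counts as about the same. For this step the calculation finds a barrier of 12.4 kcal/mol in the gas phase. C9 and N4 are the atoms of the chain that take up the new bonds.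

In acetonitrile the conductor-like model raises the barrier by 1.4 kcal/mol and SMD raises it by 1.0 kcal/mol. In toluene the conductor-like model raises the barrier by 0.8 kcal/mol and SMD raises it by 0.5 kcal/mol: the second counts as about the same as in the gas phase. Acetonitrile leaves the barrier 0.6 kcal/mol above where toluene leaves it, both in the conductor-like model. The ethyl group on C5 and the methyl group on C6 take no part in the bonds that change.

The charges are IAO charges. The labelled atoms are C9, N7 and N4 of the chain and C5 and C6 of the alkene: at them C9-C5 and N4-C6 form, C9-N7 drops to a double bond and C5-C6 drops to a single bond. The labelled atoms bear 0.24 e less charge, whatever its sign, at the transition state than at the reactant end of the path. Of every 100 steps computed alike whose labelled atoms bear over 0.10 e less charge, signs aside, at the transition state, acetonitrile in the conductor-like model lowers the barrier in 31, leaves it about the same in 36 and raises it in 33: this step is one of the 33 with the higher barrier; in SMD acetonitrile raises this step's barrier.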